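`C[C:8]#[N+:1][CH2-:3].C[C:4]#[C:7]c1ccc([N+](=O)[O-])cc1`

Two bonds have to be made, C8-C7 and C3-C4, in this reaction: `C[C:8]#[N+:1][CH2-:3].C[C:4]#[C:7]c1ccc([N+](=O)[O-])cc1>>C[C:8]1=[N:1][CH2:3][C:4](C)=[C:7]1c1ccc([N+](=O)[O-])cc1`. As drawn, from left to right, this step is a 1,3-dipolar cycloaddition of a nitrile ylide to an alkyne. The ylide `[CH2-:3][N+:1]#[C:8]C` has C8 and C3 as its reacting ends, with N1 between them. C8 carries a methyl group and is triply bonded to N1, which bears the formal plus charge. C3 is a methylene carbon, singly bonded to N1, and it bears the formal minus charge. The alkyne `C[C:4]#[C:7]c1ccc([N+](=O)[O-])cc1` has a substituent at each reacting carbon: C4 carries a methyl group, and C7 carries a benzene ring with a nitro group para to the alkyne. The drawing pairs the aryl-bearing C7 with C8, and the methyl-bearing C4 with the methylene carbon C3. No bond has to be broken outright: C7-C4 drops to a double bond, and the carbon-nitrogen triple bond of the ylide drops to a double bond as well. The product `C[C:8]1=[N:1][CH2:3][C:4](C)=[C:7]1c1ccc([N+](=O)[O-])cc1` contains a new five-membered ring made of C8, N1, C3, C4 and C7. N1 and C3 now carry no formal charge, C3 is a ring methylene bonded to C4, and C8 keeps its methyl group while bearing the new bond to C7.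

In this class two molecules meet at the saddle point; level, geometries and harmonic frequencies: B3LYP-D3(BJ)/def2-SVP; ideal gases, 298.15 K, 1 atm each; barriers count from the separated molecules. The Gibbs free energy of activation is the electronic barrier plus the changes in zero-point energy and thermal enthalpy, plus the entropy term, which is minus the temperature times the change in entropy. The electronic barrier of this step, 3.9 kcal/mol, becomes 17.6 kcal/mol in free energy: the correction amounts to +13.7 kcal/mol. The entropy term alone comes to +13.2 kcal/mol: at the saddle point two molecules move as one unit, and free motion has turned into vibration. Four in five of 167 counted steps of the class show a correction from +11.6 kcal/mol to +13.7 kcal/mol, median +12.6 kcal/mol; this step's correction lies at the upper end of that range. With only the electronic barrier of a further step in hand: add 12.6 kcal/mol, keep 1.1 kcal/mol as margin; at least four of five counted steps lay inside. Checked on this step itself: 16.5 kcal/mol from the rule, 17.6 kcal/mol from the calculation, a distance of 1.1 kcal/mol, inside the margin.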